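`c1ccc(/[CH:6]=[CH:1]\[CH2:4][N:2]=[N+:7]=[N-:9])nc1`

Two bonds matter on this drawing, N9-C6 to make and N2-C4 to break: `c1ccc(/[CH:6]=[CH:1]\[CH2:4][N:2]=[N+:7]=[N-:9])nc1>>c1ccc([C@@H:6]([N:9]=[N+:7]=[N-:2])[CH:1]=[CH2:4])nc1`. As drawn, from left to right, this step is a [3,3]-sigmatropic shift of an allylic azide (Winstein rearrangement). The reactant is a cis alkene with a pyridine ring at one end and an azide-bearing methylene group at the other. C6 carries one hydrogen and the pyridine ring, attached at the ring carbon next to the ring nitrogen. C1 carries one hydrogen and C4, and the pyridine ring and C4 stand cis across the C1-C6 double bond. C4 holds the azide through N2; the chain runs N2, N7, N9, with the positive charge on N7 and the negative charge on N9 at the free end. The product is a terminal alkene. In it, N9-C6 is the new bond, and the azide hangs from C6 through N9, with the negative charge on N2 at the free end. N2-C4 is lost, C1-C6 drops to a single bond, and C4-C1 rises to a double bond, which makes C4 a methylene end. C6 bears four different groups, the hydrogen, the azide, the pyridine ring and the vinyl group, and is drawn as a stereocentre of one defined configuration. One set of geometries, optimised at B3LYP-D3(BJ)/def2-SVP, serves both levels; reaction energies are differences between the reactant and the product, each at its lowest located minimum; all energies are electronic energies in the gas phase. The reaction energy of this step is 5.2 kcal/mol at B3LYP-D3(BJ)/def2-SVP, 2.1 kcal/mol at ωB97M-V/def2-TZVP: a shift of -3.1 kcal/mol. Over 108 counted steps of this class, the median shift is -1.6 kcal/mol and eight of ten fall between -2.5 kcal/mol and -0.5 kcal/mol; among those counted, this step lies under that span. Given a further step of the class, the reaction energy at ωB97M-V/def2-TZVP is estimated as the one at B3LYP-D3(BJ)/def2-SVP less 1.6 kcal/mol, usually to within 1.1 kcal/mol (how far that span reaches from its median); the margin tells how well the one level can stand in for the other in this class, not how accurate either is. On this step: 5.2 kcal/mol less 1.6 kcal/mol gives 3.6 kcal/mol, where ωB97M-V/def2-TZVP gives 2.1 kcal/mol; the difference, 1.5 kcal/mol, is outside the margin.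

How often such an estimate holds was counted on some computed cases of the class; for further cases it may hold less often.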